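The reaction is drawn as `C[C@H:7]1[CH:9]=[C:5]([N+](=O)[O-])[O:1]1>>C/[CH:7]=[CH:9]/[C:5]([N+](=O)[O-])=[O:1]`. The reactant is a four-membered ring of one oxygen and three carbons, closed through O1, C5, C9 and C7. C7 is a saturated ring carbon: it bears a methyl group and a hydrogen, is bonded to O1 and C9, and is a stereocentre with a defined configuration as drawn. C9 carries a hydrogen and no other group. C5 bears the nitro group, written with a formally positive nitrogen and a formally negative oxygen, and shares the ring double bond with C9. O1 thus joins the two substituted ring carbons, the one with the nitro group and the one with the methyl group.

Across the arrow the ring is gone. The product is an open chain in which the methyl group still stands on C7, C7 is doubly bonded to C9, and C5 is a carbonyl carbon that still bears the nitro group. O1-C7 breaks, and that cut opens the ring. O1-C5 rises to a double bond. C9-C7 rises to a double bond. C5-C9 drops to a single bond. Every bond of the ring is involved, then: one breaks and three change their order. The product is drawn with the methyl group and C5 trans across C7-C9, and the stereocentre at C7 is gone. How high is the saddle point that separates the ring from the chain?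

Energies are electronic, at B3LYP-D3(BJ)/def2-SVP; the barrier is counted from the minimum at the reactant end of the path; each number in a solvent rests on single points at the gas-phase geometries and is set against the gas phase; 0.5 kcal/mol or less counts as about the same. The calculation gives this ring opening a barrier of 19.9 kcal/mol in the gas phase. For acetonitrile, the conductor-like model lowers the barrier by 2.6 kcal/mol; SMD lowers it by 2.4 kcal/mol. For toluene, the conductor-like model lowers the barrier by 1.3 kcal/mol; SMD lowers it by 1.1 kcal/mol. Of the two solvents in the conductor-like model, acetonitrile gives the lower barrier, by 1.3 kcal/mol. Charges are IAO charges. The labelled atoms are the four ring atoms as drawn, O1, C5, C9 and C7: at them O1-C7 breaks, O1-C5 rises to a double bond, C9-C7 rises to a double bond, and C5-C9 drops to a single bond. At the transition state the labelled atoms bear 0.21 e more charge, signs aside, than at the reactant end of the path. Take 100 steps computed alike whose labelled atoms bear over 0.10 e more charge, signs aside, at the transition state: acetonitrile in the conductor-like model lowers the barrier in 64 of them, leaves it about the same in 21 and raises it in 15; this step is among the 64 with the lower barrier; in SMD acetonitrile lowers this step's barrier.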